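How high is the barrier for opening this ring, and how much does the answer depend on the way I count it?

Let us start with the drawing, `CCO[C:1]1=[CH:7][C:9](C)(C)[S:2][CH:4]=[CH:3]1>>CCO/[C:1]([CH:7]=[C:9](C)C)=[CH:3]/[CH:4]=[S:2]`. The ring has six atoms. C9 is the saturated ring carbon; it is bonded to S2 and carries two methyl groups. Its other ring neighbour is C7, which bears one hydrogen and is double-bonded to C1. C1 bears the ethoxy group. On the other side of the sulfur, S2 is joined to C4, C4 is double-bonded to C3, and C3 is bonded to C1.

As drawn, from left to right, this step is a six-electron ring opening of a 2H-thiopyran, in which the bond from sulfur to the saturated ring carbon breaks, to an open-chain thiocarbonyl compound with a cis middle double bond.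

S2-C9 breaks. C9-C7 rises to a double bond, S2-C4 rises to a double bond and C1-C3 rises to a double bond. C7-C1 drops to a single bond and C3-C4 drops to a single bond.

What would one expect from these structures alone? The forecaster reasoned that the two methyl groups on C9 should lower both the barrier and the product energy. The forecaster thought that the ethoxy group on C1 should stabilize the open form. The forecaster judged that the carbon-sulfur double bond of the product would be costly to make, and that the ring-closed form should remain the lower minimum. The forecaster concluded that this weak double bond would raise the barrier somewhat, and that the reaction should be clearly endothermic.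

Now to the saddle point itself. Energies are given in electronic energy at ωB97M-V/def2-TZVP//B3LYP-D3(BJ)/def2-SVP in the gas phase and a barrier is counted from the reactant at its lowest located minimum, unless something else is named. The calculation finds a barrier of 28.4 kcal/mol above the reactant at its lowest located minimum, in electronic energy at ωB97M-V/def2-TZVP//B3LYP-D3(BJ)/def2-SVP in the gas phase. The blind forecast of 29.0 kcal/mol for the barrier in electronic energy above the reactant at its lowest located minimum at ωB97M-V/def2-TZVP//B3LYP-D3(BJ)/def2-SVP in the gas phase lies 0.6 kcal/mol over the calculated value and counts as a hit.

That figure is a bare electronic energy, and the other kinds of energy can be taken in turn. With zero-point energy the step has a barrier of 27.2 kcal/mol above the reactant at its lowest located minimum, in electronic energy with zero-point energy at ωB97M-V/def2-TZVP//B3LYP-D3(BJ)/def2-SVP in the gas phase. The enthalpy of activation is the difference in enthalpy between the saddle point and the reactant, which includes zero-point and thermal energy along with the electronic energy. For enthalpy the step shows a barrier of 27.3 kcal/mol above the reactant at its lowest located minimum, in enthalpy at ωB97M-V/def2-TZVP//B3LYP-D3(BJ)/def2-SVP in the gas phase. The harmonic treatment of free energy yields a barrier of 26.9 kcal/mol above the reactant at its lowest located minimum, in free energy (harmonic, 1 atm) at ωB97M-V/def2-TZVP//B3LYP-D3(BJ)/def2-SVP in the gas phase. Treating the low modes after Grimme yields a barrier of 27.1 kcal/mol above the reactant at its lowest located minimum, in free energy (low modes after Grimme, 1 atm) at ωB97M-V/def2-TZVP//B3LYP-D3(BJ)/def2-SVP in the gas phase. The standard state comes next, and the harmonic treatment there has a barrier of 26.9 kcal/mol above the reactant at its lowest located minimum, in free energy (harmonic, 1 M) at ωB97M-V/def2-TZVP//B3LYP-D3(BJ)/def2-SVP in the gas phase. The low modes after Grimme have a barrier of 27.1 kcal/mol above the reactant at its lowest located minimum, in free energy (low modes after Grimme, 1 M) at ωB97M-V/def2-TZVP//B3LYP-D3(BJ)/def2-SVP in the gas phase.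

Then there is the starting point of the count. So far every count began at the reactant's lowest minimum. The path has a minimum of its own at the reactant end, and from there the step has a barrier of 26.9 kcal/mol above the minimum at the reactant end of the path, in electronic energy at ωB97M-V/def2-TZVP//B3LYP-D3(BJ)/def2-SVP in the gas phase.

Last, where does the step lead? The step has a reaction energy of 14.2 kcal/mol between the reactant and the product, each at its lowest located minimum, in electronic energy at ωB97M-V/def2-TZVP//B3LYP-D3(BJ)/def2-SVP in the gas phase. The blind forecast of 11.0 kcal/mol for the reaction energy in electronic energy between the reactant and the product, each at its lowest located minimum at ωB97M-V/def2-TZVP//B3LYP-D3(BJ)/def2-SVP in the gas phase lies 3.2 kcal/mol under the calculated value. The path has a reaction energy of 18.9 kcal/mol between the minima at the two ends of the path, in electronic energy at ωB97M-V/def2-TZVP//B3LYP-D3(BJ)/def2-SVP in the gas phase. The path also has a reaction energy of 13.1 kcal/mol between the minima at the two ends of the path, in electronic energy at B3LYP-D3(BJ)/def2-SVP in the gas phase.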